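Look at what the forecaster looked at: `c1cc(cc2c1ncnc2Nc1cc(Br)ccc1)NC([C@@H]1[C@@H]([C@@:3]([NH2+:11]CCC)([O-:4])OC)O1)=O.c1c[c:8]([nH:5]cc1)=[O:2]>>c1cc2ncnc(Nc3cc(Br)ccc3)c2cc1NC(=O)[C@H]1O[C@@H]1[C@@:3](OC)([NH:11]CCC)[OH:4].[n:5]1cccc[c:8]1[OH:2]`. The first thought of the forecaster was that the pyridone should act as a shuttle with two working ends. Its ring nitrogen would hand a proton to the alkoxide oxygen, and its carbonyl oxygen would take one from the ammonium nitrogen.

What happens here is a proton relay via 2-pyridone that turns a zwitterionic tetrahedral adduct into the neutral form.

Now read the drawing with me. C3 carries O4, a methoxy group, an epoxide carbon and N11. N11 carries the propyl group, H11 and a second hydrogen, and you see the formal positive charge there and the formal negative charge on O4. In the pyridone, N5 carries H5 and C8 carries O2. Which bonds must change? Two bonds form and two break: O4-H5 forms and H11-O2 forms, while N11-H11 breaks and N5-H5 breaks.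

What would you make of the energy of such a step, with only the drawing to go on? The forecaster reasoned that separated charges on neighbouring groups would be very costly. It reasoned that neutralising them would release far more energy than the pyridone would pay for turning into the hydroxypyridine. The forecaster judged that the transition state should be early in energy because the step should release so much and the partners should lie tightly together. The forecaster inferred a figure for the barrier from that.

And the two protons, how would you rank them? The forecaster reasoned that O4 would be a much stronger base than the deprotonated ring nitrogen. It argued that O2 would become strongly basic only once the ring had lost H5. It expected H5 to lead and H11 to follow. The forecaster expected N11-H11 to be moderately stretched at the transition state and N5-H5 to be stretched further.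

Now you can open the calculation. The origin of both geometries and energies is OrbMol v2 (a neural network potential). The measure is gas-phase electronic energy, from the path's first minimum, unless noted; at the start of the path the molecules form a single complex.

Where do the two breaking bonds stand in the reactants? You begin with N11-H11 of length 1.04 Å at the reactant end and an N5-H5 distance of 1.05 Å at the path's start. How do they look at the transition state? On the ammonium side you find an N11-H11 distance of 1.11 Å at the transition state. On that bond, the guess of 1.22 Å for N11-H11 is 0.11 Å longer than the calculated value. The pyridone side shows N5-H5 of length 1.33 Å at the saddle point. The guess of 1.35 Å for N5-H5 is 0.02 Å longer than the calculated value. N5-H5 at the saddle, 1.33 Å, is longer than N11-H11, 1.11 Å.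

And the two bonds that form? H11-O2 in the transition state, 1.46 Å, is longer than O4-H5, 1.16 Å. Beside that comparison you can set an O4-H5 distance of 0.99 Å at the product end of the path and an H11-O2 distance of 1.00 Å in the path's last minimum.

GFN2-xTB gave the bond orders, of Wiberg's kind. Take H5, bonded to N5 in the reactants and to O4 in the products. The saddle point has N5-H5 with a bond order of 0.38 at the saddle and O4-H5 with a bond order of 0.49. H11 is bonded to N11 in the reactants and to O2 in the products. For H11 the same saddle point carries N11-H11 with a bond order of 0.68 at the saddle point and H11-O2 with a bond order of 0.21. The frame of the two molecules answers too, with C3-O4 with a bond order of 1.12, C3-N11 with a bond order of 0.82 and O2-C8 with a bond order of 1.36.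

Now the energies. What does the step as a whole come to? You are looking at a reaction energy of -4.2 kcal/mol, from one end of the path to the other, the products staying together as one complex. And how large is the barrier? The computation returns a barrier of 4.0 kcal/mol. The blind forecast of 3.0 kcal/mol for the barrier lies 1.0 kcal/mol under the calculated value. The path began from a single initial conformer. The potential imitates ωB97M-V with def2-TZVPD. To match DFT on like steps, the energy of the saddle point was lowered by three tenths of a kcal/mol.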